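What sits on the reacting atoms? Take the ketene `C[CH:3]=[C:4]=O`: C3 carries a methyl group and one hydrogen, and its neighbour C4 carries the doubly bonded oxygen. Now take the second molecule, `C1CO[CH:9]=[CH:7]C1`, a six-membered ring with one oxygen in it: C9 bears that ring oxygen and one hydrogen, while C7 bears a ring methylene and one hydrogen. As drawn, these two give `C[C@@H:3]1[C:4](=O)[C@H:7]2CCCO[C@@H:9]12`. As drawn, from left to right, this step is a [2+2] cycloaddition of a ketene with an alkene to a cyclobutanone. Which bonds change? Between the two molecules, C3-C9 forms and C4-C7 forms. Within them, C3-C4 drops to a single bond and C7-C9 drops to a single bond. And what is new in the product? A four-membered ring of C3, C4, C7 and C9, fused to the six-membered ring along C7-C9. C4 is now a ring carbonyl carbon, C3 a ring carbon bearing the methyl group, C9 a fusion carbon bearing the ring oxygen, and C7 a fusion carbon bearing the ring methylene. On geometries from B3LYP-D3(BJ)/def2-SVP throughout: electronic energies in the gas phase, with barriers from the separated molecules. From B3LYP/def2-SVP to B3LYP-D3(BJ)/def2-SVP this step's barrier goes from 22.0 kcal/mol to 15.5 kcal/mol: by -6.5 kcal/mol. The moves of 80 steps computed alike in its class have the median -6.1 kcal/mol; eight of ten moves range from -7.0 kcal/mol to -5.1 kcal/mol: this step lies inside that span. For a next step of this class computed alike: add the class's median to the barrier at B3LYP/def2-SVP and allow for 1.0 kcal/mol: in eight of ten or more of these steps the sum lay that near the barrier at B3LYP-D3(BJ)/def2-SVP. If nothing is added, this step's barrier at B3LYP/def2-SVP is 6.5 kcal/mol off the one at B3LYP-D3(BJ)/def2-SVP; the sum with the median is 15.9 kcal/mol, 0.4 kcal/mol the distance left: within the allowance. This step belongs to the 80 steps counted.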